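Which bonds have to be made and broken in `C=CC[N+:3](=[CH2:9])[O-:4].c1cncc([C:6]#[CH:2])c1>>C=CC[N:3]1[CH2:9][CH:2]=[C:6](c2cccnc2)[O:4]1`?

The step drawn here, read from left to right, is a 1,3-dipolar cycloaddition of a nitrone to an alkyne.

Start with the bonds. C9-C2 and O4-C6 are the two new bonds, and neither exists on the left side. No pair of bonded atoms comes apart. C9-N3 drops to a single bond. C2-C6, drawn triple in the alkyne, drops to a double bond.

Now the molecules. The nitrone `C=CC[N+:3](=[CH2:9])[O-:4]` has a formal positive charge on N3, which is double-bonded to the methylene end C9 and single-bonded to O4, and O4 carries a formal negative charge. The third group on N3 is an allyl group. The alkyne `[CH:2]#[C:6]c1cccnc1` is a pyridine with an ethynyl group, and a single ring carbon separates the carbon bearing that group from the ring nitrogen. C2 is the terminal alkyne carbon and carries one hydrogen, while C6 carries the pyridine ring.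

The right side is one molecule with no formal charges, `C=CC[N:3]1[CH2:9][CH:2]=[C:6](c2cccnc2)[O:4]1`, and its five-membered ring runs N3, C9, C2, C6, O4 and back to N3. The oxygen is bonded to the carbon that bears the pyridine ring, and the methylene carbon to the carbon that bears the hydrogen.

One set of geometries, optimised at B3LYP-D3(BJ)/def2-SVP, serves both levels; the energies are electronic, in the gas phase; reaction energies are differences between the separate, relaxed molecules of the two sides. At M06-2X/def2-TZVP this step's reaction energy is -50.4 kcal/mol; at ωB97M-V/def2-TZVP it is -52.5 kcal/mol, a shift of -2.1 kcal/mol. Among the 416 steps counted for this class, the shift has its median at -2.8 kcal/mol; -3.7 kcal/mol to -1.9 kcal/mol holds eight of ten; this step, one of those counted, lies inside that span. With a further step of this class in hand, the class's rule gives that step's reaction energy at ωB97M-V/def2-TZVP as the one at M06-2X/def2-TZVP less 2.8 kcal/mol, give or take 0.9 kcal/mol, as far as that span reaches from the median; it is the shift's spread that the margin measures: how near either level comes to the true value is another matter. On this step: -50.4 kcal/mol less 2.8 kcal/mol gives -53.2 kcal/mol; the calculation at ωB97M-V/def2-TZVP has -52.5 kcal/mol, a gap of 0.7 kcal/mol, inside the margin.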